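`c1ccc([C@H:1]2[C:9](c3ncco3)=[CH:8][CH2:5][N:2]=[N:6]2)cc1`

Notes to self. C1 carries a phenyl ring and one hydrogen and is drawn as a defined stereocentre; its ring neighbour C9 carries an oxazole ring, bound through the carbon between that ring's oxygen and nitrogen. The other reacting carbon, C5, is a methylene with two hydrogens, and its neighbour C8 has one hydrogen. The step as drawn: `c1ccc([C@H:1]2[C:9](c3ncco3)=[CH:8][CH2:5][N:2]=[N:6]2)cc1>>c1ccc(/[CH:1]=[C:9](\c2ncco2)[CH:8]=[CH2:5])cc1.[N:6]#[N:2]`. As drawn, from left to right, this step is a retro-Diels-Alder loss of dinitrogen from a 3,6-dihydropyridazine to a diene.

Left side: one molecule, a six-membered ring running C1, C9, C8, C5, N2, N6 and back to C1. It holds two double bonds, one between N2 and N6 and one between C9 and C8. Right side: two molecules. One is dinitrogen, made of N2 and N6 alone. The other is an open chain of four carbons in the order C1, C9, C8, C5, with C5 as its methylene end.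

Two bonds break: C1-N6 breaks and C5-N2 breaks. The product side has no bond between atoms that were unbonded in the ring. Between atoms already bonded, C1-C9 rises to a double bond and C8-C5 rises to a double bond, while C9-C8 drops to a single bond. N2-N6 rises to a triple bond. C1 stops being a stereocentre, and on the C1-C9 double bond the drawing places the phenyl ring and the oxazole ring on the same side.

The energies are electronic, in the gas phase; by reaction energy is meant the difference between the separate, relaxed molecules of the two sides; the geometries come from B3LYP-D3(BJ)/def2-SVP and stay the same at both levels. From B3LYP-D3(BJ)/def2-SVP to B3LYP-D3(BJ)/def2-TZVP this step's reaction energy goes from -29.9 kcal/mol to -36.7 kcal/mol: a shift of -6.8 kcal/mol. Within the class, over 345 counted steps, the same change of level shifts the reaction energy by -6.1 kcal/mol in the median, by -6.6 kcal/mol to -5.5 kcal/mol in eight of ten; this step is among those counted and lies under that span. As to a further step of the class, the class's rule gives that step's reaction energy at B3LYP-D3(BJ)/def2-TZVP as the one at B3LYP-D3(BJ)/def2-SVP less 6.1 kcal/mol, allowing 0.6 kcal/mol (how far that span reaches from its median); it is the shift's spread that the margin measures: how near either level comes to the true value is another matter. On this step: -29.9 kcal/mol less 6.1 kcal/mol gives -36.0 kcal/mol; the value computed at B3LYP-D3(BJ)/def2-TZVP is -36.7 kcal/mol, 0.7 kcal/mol away, outside the margin.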